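`C1CC1[N+:9](=[CH2:3])[O-:2].FC(F)(F)[N:8]=[CH2:1]`

We begin at the board with the groups: a cyclopropyl ring sits on N9, a trifluoromethyl group sits on N8, and the whole step reads `C1CC1[N+:9](=[CH2:3])[O-:2].FC(F)(F)[N:8]=[CH2:1]>>FC(F)(F)[N:8]1[O:2][N:9](C2CC2)[CH2:3][CH2:1]1`. N9 also carries O2 and is double-bonded to C3; it bears a formal positive charge, and O2 bears a formal negative one. N8 is double-bonded to C1. Both C3 and C1 are methylene ends, each with no substituent of its own. The step drawn here, read from left to right, is a 1,3-dipolar cycloaddition of a nitrone to an imine. This way round is computed here as a rival to the other one; whether partners of these two kinds take it in an experiment is not said here. Partner A is `[CH2:3]=[N+:9]([O-:2])C1CC1`, which bears O2, C3 and N9, and partner B is `[CH2:1]=[N:8]C(F)(F)F`, which bears C1 and N8.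

Now we read the bonds off the drawing. Two bonds form, C3-C1 and O2-N8, and the product is a ring of five atoms. C3-N9 drops to a single bond. C1-N8 drops to a single bond. A word on our yardstick for these changes: by bond order is meant the Wiberg bond order in the IAO basis, by charge the IAO charge, at B3LYP-D3(BJ)/def2-SVP.

So we ask: how far apart are the new bonding atoms at the saddle point, and which of the two new bonds has come further? The optimised endo structure has a single imaginary frequency of 223i cm-1 and shows 1.79 Å for C3-C1 and 2.43 Å for O2-N8 at the transition state. At the transition state, C3-C1 is further along than O2-N8, because the bond order of O2-N8 at the transition state, 0.23, is smaller than that of C3-C1, 0.64. Put as progress, C3-C1 has made 66% of its change in bond order at the transition state, while O2-N8 has made 23% of its change in bond order. Where does that place the saddle point on the path? The two forming bonds have made 45% of their change in bond order on average, and the saddle point is central.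

What about the bonds already present in the two partners? Here we find a C3-N9 bond order of 1.18 at the transition state, a C1-N8 bond order of 1.36 and an N9-O2 bond order of 1.40.

Which way does charge travel between the two molecules? Partner A has given up 0.27 e of charge at the transition state, and partner B has taken up 0.27 e of charge at the transition state. We can follow this at O2, the atom with the formal negative charge, which goes from a charge of -0.52 e on O2 at the reactant end of the path to a charge of -0.34 e on O2 at the transition state.

Only now do we turn to energy, and we ask how high the climb is. Barriers are counted from the complex of the two partners; unless something else is named they are given in electronic energy with zero-point energy, in the gas phase, at ωB97M-V/def2-TZVP//B3LYP-D3(BJ)/def2-SVP. The calculation gives a barrier in electronic energy with zero-point energy above the complex of the two partners at ωB97M-V/def2-TZVP//B3LYP-D3(BJ)/def2-SVP in the gas phase that comes to 25.1 kcal/mol. And where does the step end? Closing the ring brings us to a 7.2 kcal/mol reaction energy in electronic energy with zero-point energy between the minima at the two ends of the path at ωB97M-V/def2-TZVP//B3LYP-D3(BJ)/def2-SVP in the gas phase.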